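The forecaster had the drawn structures, the list of bonds that change, and the method to be used. It had no geometry of the saddle point and no energy. The starting material is `[H]/N=[C:4](/O)[CH:1](O)[C-:7]=[NH2+:6]`, and what comes out is `[H]/N=[C:4](O)\[C:7]([NH2:6])=[CH:1]\O`.

Read off the drawing, the job is a shift of one carbon group to the neighbouring atom. C4 is the carbon that carries a hydroxyl group and the imine nitrogen. In the starting material it hangs on C1, which also bears a hydroxyl group and a hydrogen. Next to C1 stands C7, drawn with a negative charge and doubly bonded to N6, which is drawn with a positive charge and two hydrogens. In the product both formal charges are gone. C4-C1 breaks and C4-C7 forms. C7-C1 rises to a double bond, and C7-N6 drops to a single bond, leaving a plain amino group on C7. C4, C1 and C7 are the three atoms involved, so the transition state has to be a ring of three atoms.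

The forecaster reasoned that cancelling the drawn charges and gaining a conjugated product should release a great deal of energy. From that it expected a transition state close to the starting material in shape. The forecaster pictured C4 bridging its two neighbours, with the old bond expected to be stretched only somewhat and the new one expected to be still long. On the climb, the forecaster thought that shifts of a carbon group to a negatively charged neighbour should cost something. It also argued that the reactive character of C7 and the loss of charge should keep the cost moderate.

Now to what the calculation gives, geometry to begin with. The old bond starts with C4-C1 measuring 1.53 Å at the reactant end of the path. At the top of the path the three-atom ring shows lengths of 1.76 Å for C4-C7 and 1.76 Å for C4-C1 at the transition state. When the shift is done, the calculation has C4-C7 measuring 1.48 Å at the product end of the path.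

How far along are the bonds at that point? A word on terms: by bond order is meant the Wiberg bond order in the IAO basis, by charge the IAO charge, at B3LYP-D3(BJ)/def2-SVP. The calculation gives a C4-C7 bond order of 0.54 at the transition state and a C4-C1 bond order of 0.54. The two bonds that stay in place show a C7-N6 bond order of 1.35 and a C7-C1 bond order of 1.26. Counted as progress, on average the two forming and breaking bonds stand at 47% of their change in bond order. As for the course of the shift, the path runs in one stage.

The charge on the carbon drawn as an anion is worth a look as well. The calculation puts -0.16 e on C7 at the reactant end of the path and then -0.12 e on C7 at the transition state.

For the energies a convention is needed: the level is ωB97M-V/def2-TZVP//B3LYP-D3(BJ)/def2-SVP in the gas phase and the energies are given in electronic energy, unless something else is named; a barrier is counted from the minimum at the reactant end of the path. The calculation gives a reaction energy of -33.1 kcal/mol in electronic energy between the minima at the two ends of the path at ωB97M-V/def2-TZVP//B3LYP-D3(BJ)/def2-SVP in the gas phase. For the climb it gives a barrier of 26.8 kcal/mol in electronic energy above the minimum at the reactant end of the path at ωB97M-V/def2-TZVP//B3LYP-D3(BJ)/def2-SVP in the gas phase.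

That leaves the four items on which a commitment was made. On the bond being made: the blind forecast of 2.15 Å for C4-C7 at the transition state came out 0.39 Å too long. On the bond being given up: the forecast of 1.90 Å for C4-C1 came out 0.14 Å too long, which counts as a hit. On where the saddle point lies along the path: the blind forecast that the transition state would be early does not hold: the saddle point is central. On the height of the climb: the blind forecast of 22.0 kcal/mol for the barrier in electronic energy above the minimum at the reactant end of the path at ωB97M-V/def2-TZVP//B3LYP-D3(BJ)/def2-SVP in the gas phase came out 4.8 kcal/mol too low.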